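The question is what barrier each of the four paths has when `FC(F)(F)/[CH:6]=[CH:8]/[CH:5]=[CH2:1]` adds to `Fc1cccc(C[CH:4]=[O:7])c1`, and how their transition states compare.

In the diene, C6 carries the trifluoromethyl group and is double-bonded to C8. C8 is joined to C5, and C5 is double-bonded to C1, a methylene end that carries only hydrogens. In the aldehyde, the carbonyl carbon C4 holds one hydrogen and an arylmethyl arm, and the ring of that arm bears a fluorine. C4 is double-bonded to O7.

The fork lies in which diene end meets which carbonyl atom. In the ortho pair, C6-C4 and C1-O7 form, as drawn for the exo ortho path, `FC(F)(F)/[CH:6]=[CH:8]/[CH:5]=[CH2:1].Fc1cccc(C[CH:4]=[O:7])c1>>Fc1cccc(C[C@H:4]2[C@H:6](C(F)(F)F)[CH:8]=[CH:5][CH2:1][O:7]2)c1`, and for the endo ortho path, `FC(F)(F)/[CH:6]=[CH:8]/[CH:5]=[CH2:1].Fc1cccc(C[CH:4]=[O:7])c1>>Fc1cccc(C[C@H:4]2[C@@H:6](C(F)(F)F)[CH:8]=[CH:5][CH2:1][O:7]2)c1`. In the meta pair, C1-C4 and C6-O7 form, as drawn for the endo meta path, `FC(F)(F)/[CH:6]=[CH:8]/[CH:5]=[CH2:1].Fc1cccc(C[CH:4]=[O:7])c1>>Fc1cccc(C[C@H:4]2[CH2:1][CH:5]=[CH:8][C@@H:6](C(F)(F)F)[O:7]2)c1`, and for the exo meta path, `FC(F)(F)/[CH:6]=[CH:8]/[CH:5]=[CH2:1].Fc1cccc(C[CH:4]=[O:7])c1>>Fc1cccc(C[C@@H:4]2[CH2:1][CH:5]=[CH:8][C@@H:6](C(F)(F)F)[O:7]2)c1`. Within a pair the bonds are the same, and the two members go by the names endo and exo.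

On every path C4-O7 drops to a single bond. The two double bonds of the diene drop to single bonds as well, and C5-C8 rises to a double bond. Each product holds a ring of six atoms. In the ortho products C6 is bonded to C4, and the trifluoromethyl group and the arm stand on neighbouring ring atoms. In the meta products C6 is bonded to O7, and C1 lies between C5 and C4.

The forecaster reasoned that the trifluoromethyl group would make C6 a poor nucleophile and a poor carrier of positive charge. It thought that the group would also obstruct the approach of the carbonyl carbon with its arm. The forecaster expected that both meta paths would have barriers clearly below those of the ortho pair. Within the meta pair, the forecaster expected that the endo path would lie slightly under the exo path, because the arm should gain contact with the diene near an end carrying only hydrogens. Within the ortho pair, the forecaster expected that the exo path would lie under the endo path, because the endo arrangement should force the trifluoromethyl group and the arm onto the same face of two bonded carbons.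

What follows is electronic energy at ωB97M-V/def2-TZVP on geometries from B3LYP-D3(BJ)/def2-SVP in the gas phase, with each barrier counted from the separated molecules, wherever nothing else is named. The blind forecast that the barriers would rise in the order the endo meta path, the exo meta path, the exo ortho path and the endo ortho path does not hold: in rising order of the barrier in electronic energy above the separated molecules at ωB97M-V/def2-TZVP//B3LYP-D3(BJ)/def2-SVP in the gas phase: the endo ortho path, 22.7 kcal/mol; the exo ortho path, 24.1 kcal/mol; the endo meta path, 25.2 kcal/mol, and the exo meta path, 25.7 kcal/mol, about the same.

The transition states come next, and for them the charges are IAO charges and the bond orders are of Wiberg's kind, in the IAO basis, at B3LYP-D3(BJ)/def2-SVP. In all four, the reacting atoms form a ring of six atoms. The transition state is central in all four paths. On average the two forming bonds stand at 41% of their change in bond order at the transition state of the exo ortho path, and this saddle point shows a synchronicity of 0.96 at the transition state of the exo ortho path. On average the two forming bonds stand at 43% of their change in bond order at the transition state of the endo meta path, alongside a synchronicity of 0.82 at the transition state of the endo meta path. On average the two forming bonds stand at 42% of their change in bond order at the transition state of the exo meta path, and here the calculation has a synchronicity of 0.88 at the transition state of the exo meta path. On average the two forming bonds stand at 43% of their change in bond order at the transition state of the endo ortho path, with a synchronicity of 0.91 at the transition state of the endo ortho path.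

Now the verdict on the ortho pair: the endo ortho path is favoured over the exo ortho path, of the paths computed, and the barrier in electronic energy above the separated molecules at ωB97M-V/def2-TZVP//B3LYP-D3(BJ)/def2-SVP in the gas phase of the exo ortho path lies 1.4 kcal/mol above that of the endo ortho path. Across the two pairs, the barrier in electronic energy above the separated molecules at ωB97M-V/def2-TZVP//B3LYP-D3(BJ)/def2-SVP in the gas phase of the endo meta path lies 2.5 kcal/mol above that of the endo ortho path. The series as a whole spans a range of 3.0 kcal/mol between the lowest and the highest value of the barrier in electronic energy above the separated molecules at ωB97M-V/def2-TZVP//B3LYP-D3(BJ)/def2-SVP in the gas phase in the series.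

The charges on the reacting atoms set the four saddle points side by side. At C6 and C1 the exo ortho path shows a charge of -0.23 e on C6 at the transition state of the exo ortho path and a charge of -0.10 e on C1. At C4 and O7 it shows a charge of 0.17 e on C4 and a charge of -0.42 e on O7. At C1 and C6 the endo meta path shows a charge of -0.28 e on C1 at the transition state of the endo meta path and a charge of -0.05 e on C6. At C4 and O7 it shows a charge of 0.17 e on C4 and a charge of -0.45 e on O7. At C1 and C6 the exo meta path shows a charge of -0.29 e on C1 at the transition state of the exo meta path and a charge of -0.04 e on C6. At C4 and O7 it shows a charge of 0.16 e on C4 and a charge of -0.44 e on O7. At C6 and C1 the endo ortho path shows a charge of -0.22 e on C6 at the transition state of the endo ortho path and a charge of -0.11 e on C1. At C4 and O7 it shows a charge of 0.18 e on C4 and a charge of -0.44 e on O7.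

For the products of the four paths, in rising order of the reaction energy in electronic energy between the separate, relaxed molecules of the two sides at ωB97M-V/def2-TZVP//B3LYP-D3(BJ)/def2-SVP in the gas phase: the exo ortho path, -29.3 kcal/mol, and the exo meta path, -29.1 kcal/mol, and the endo meta path, -28.9 kcal/mol, about the same; the endo ortho path, -26.7 kcal/mol.

A second set of barriers closes the answer. The exo ortho path has a barrier on the exo ortho path of 16.5 kcal/mol in electronic energy above the separated molecules at B3LYP-D3(BJ)/def2-SVP in the gas phase. The endo meta path has a barrier on the endo meta path of 17.9 kcal/mol in electronic energy above the separated molecules at B3LYP-D3(BJ)/def2-SVP in the gas phase. The exo meta path comes to a barrier on the exo meta path of 18.9 kcal/mol in electronic energy above the separated molecules at B3LYP-D3(BJ)/def2-SVP in the gas phase. The endo ortho path shows a barrier on the endo ortho path of 15.0 kcal/mol in electronic energy above the separated molecules at B3LYP-D3(BJ)/def2-SVP in the gas phase.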